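Which bonds have to be made and broken in the reaction `C#[C:1][CH2:7][N:5](N)[C:3](N)=O>>N[N:5]=[CH2:7].C#[C:1][C:3](N)=O`? C3-C1 has to form, C7-C1 has to break, and N5-C3 has to break.

The bonds that change in this step: a carbon-carbon bond forms, a carbon-carbon bond breaks, a carbon-nitrogen bond breaks and a carbon-nitrogen single bond becomes a double bond; the members of its class, steps that start from one molecule, drawn from two public data sets and recomputed here, share this pattern. The sorting looks at the changing bonds and at which of them share an atom, at nothing beyond in the molecule; the members hold up to 10 non-hydrogen atoms.

What is the reactant? It is a single open chain. The alkyne carbon C1, at the inner end of a terminal triple bond, is bound to the methylene carbon C7, and C7 is bound to N5. N5 has three neighbours: C7, an amino group and the carbonyl carbon C3. C3 carries the carbonyl oxygen and a second amino group.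

What changes at these atoms? C3-C1 forms, joining the alkyne carbon to the carbonyl carbon. C7-C1 breaks, N5-C3 breaks, and C7-N5 rises to a double bond. At the saddle point the reacting atoms C1, C7, N5 and C3 form a ring of four atoms.

What comes out? Two molecules stand on the product side. One is a hydrazone: C7 is now a methylene end double-bonded to N5, and N5 bears the amino group as its other neighbour. The other is an alkynyl amide, in which C1 bears the triple bond and the new bond to the amide carbon C3.

Electronic energies in the gas phase, barriers from the minimum at the reactant end of the path; both levels on geometries from B3LYP-D3(BJ)/def2-SVP.

This step's barrier reads 97.0 kcal/mol at B3LYP/def2-SVP and 96.7 kcal/mol at B3LYP-D3(BJ)/def2-SVP, a move by -0.3 kcal/mol. Of its class 162 steps are computed alike: for them that move has a median of -0.6 kcal/mol, and eight of ten lie between -1.7 kcal/mol and +0.2 kcal/mol: this step lies inside that span. The class moves by -0.6 kcal/mol in the median, by less than its allowance; on a single step the median may help or not; for a next step computed alike expect the barrier at B3LYP-D3(BJ)/def2-SVP within 1.1 kcal/mol of its barrier at B3LYP/def2-SVP plus the class's median: of the steps counted, eight of ten or more bear that out. If nothing is added, this step's barrier at B3LYP/def2-SVP is 0.3 kcal/mol off the one at B3LYP-D3(BJ)/def2-SVP; the sum with the median, 96.4 kcal/mol, is 0.3 kcal/mol off, within the allowance. The 162 steps counted include this step.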